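I start with the ring at the saddle point of `CS(=O)(=O)[C:3]([CH:5]=[CH2:2])=[CH2:9].FC[CH:4]=[O:1]>>CS(=O)(=O)[C:3]1=[CH:5][CH2:2][C@H:4](CF)[O:1][CH2:9]1`: six reacting atoms, C2, C5, C3, C9, O1 and C4. The saddle point is endo.

Now I read the pieces of that ring off the structures. C2 and C9 are the two methylene ends of the diene. C3 carries the methylsulfonyl group. C4 is the aldehyde carbon, it carries the fluoromethyl group, and O1 is its oxygen. Two bonds form: C2-C4 and C9-O1. C4-O1 drops to a single bond. C2-C5 and C3-C9 drop to single bonds too. C5-C3 rises to a double bond. The product is a six-membered ring with one oxygen in it. As drawn, from left to right, this step is a hetero-Diels-Alder reaction of a diene with a heterodienophile.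

Next I fix the ground. The saddle point and the minima on both sides were optimised at B3LYP-D3(BJ)/def2-SVP. Every other level here is a single point on those geometries. So I have three questions. How high is the barrier at each level? What does the reaction energy come to at each? How far does each single point stand from the geometry's own level?

Unless the sentence names something else, read every energy as electronic energy at B3LYP-D3(BJ)/def2-SVP in the gas phase and every barrier as measured from the separated molecules. I begin at the geometry's own level, and the calculation gives a barrier of 12.1 kcal/mol above the separated molecules, in electronic energy at B3LYP-D3(BJ)/def2-SVP in the gas phase. I take the single points in the order of their names: same functional with another basis set, then another functional with another basis set. The first single point yields a barrier of 12.6 kcal/mol above the separated molecules, in electronic energy at B3LYP-D3(BJ)/6-31G(d)//B3LYP-D3(BJ)/def2-SVP in the gas phase. The second one yields a barrier of 14.0 kcal/mol above the separated molecules, in electronic energy at PBE0-D3(BJ)/def2-TZVP//B3LYP-D3(BJ)/def2-SVP in the gas phase.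

Now the two ends of the path. I start again from the geometry's own level, with a reaction energy that comes to -32.0 kcal/mol between the separate, relaxed molecules of the two sides, in electronic energy at B3LYP-D3(BJ)/def2-SVP in the gas phase. The first single point has a reaction energy that comes to -32.2 kcal/mol between the separate, relaxed molecules of the two sides, in electronic energy at B3LYP-D3(BJ)/6-31G(d)//B3LYP-D3(BJ)/def2-SVP in the gas phase. The second one has a reaction energy that comes to -35.9 kcal/mol between the separate, relaxed molecules of the two sides, in electronic energy at PBE0-D3(BJ)/def2-TZVP//B3LYP-D3(BJ)/def2-SVP in the gas phase.

Back to the barrier. How far does the first single point stand from the reference? With B3LYP-D3(BJ)/def2-SVP as the reference, B3LYP-D3(BJ)/6-31G(d)//B3LYP-D3(BJ)/def2-SVP moves the barrier, counted from the separated molecules, by no more than 0.5 kcal/mol, in electronic energy in the gas phase: the two values count as about the same. And the second? With B3LYP-D3(BJ)/def2-SVP as the reference, PBE0-D3(BJ)/def2-TZVP//B3LYP-D3(BJ)/def2-SVP gives a barrier, counted from the separated molecules, that is 1.9 kcal/mol higher, in electronic energy in the gas phase.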